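All right, class, let us start with what you can read straight off the drawings, and take the molecules one at a time. Here is one partner, with its reacting atoms labelled: `C[C:8]#[N+:4][CH2-:1]`. You see three labelled atoms in a row, C8, N4 and C1. C8 carries a methyl group. N4 sits between the two carbons and holds the formal positive charge. C1 is a methylene end with the formal negative charge. Now the other partner: `C/[N:5]=[CH:7]/CC(F)(F)F`. N5 carries a methyl group. C7 carries one hydrogen and a trifluoroethyl group, whose methylene sits next to C7 and whose trifluoromethyl end stands on that methylene. And this is what comes out: `C[C:8]1=[N:4][CH2:1][N:5](C)[C@@H:7]1CC(F)(F)F`. Count the atoms of the ring in that drawing and you arrive at five. C1 now lies between N4 and N5, and C7 lies between N5 and C8. Both methyl groups stay where they were, and the trifluoroethyl group stays on C7.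

Read the two sides against each other. C8-C7 forms, C1-N5 forms, C8-N4 drops to a double bond, and C7-N5 drops to a single bond. The step drawn here, read from left to right, is a 1,3-dipolar cycloaddition of a nitrile ylide to an imine.

Where the transition state sits, and how the two new bonds move relative to each other, are the matters that stay open for you. For the numbers ahead, keep this in mind: unless something else is named, an energy here is an electronic energy at B3LYP-D3(BJ)/def2-SVP in the gas phase, and a barrier is counted from the complex of the two partners. By bond order is meant the Wiberg bond order in the IAO basis. The path runs in one stage.

Now keep your eye on the pairs C8 with C7 and C1 with N5. Where does the transition state lie? The transition state comes at 45% of the stretch of the path in which the bonds change. Look at those two pairs of atoms: 45% into the stretch of the path in which the bonds change, the electronic energy at B3LYP-D3(BJ)/def2-SVP in the gas phase stands at 10.0 kcal/mol above the complex of the two partners; C8-C7 is 2.31 Å long (bond order 0.28), C1-N5 is 2.38 Å long (0.23).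

How high is that climb, then? The calculation arrives at a barrier in electronic energy above the complex of the two partners at B3LYP-D3(BJ)/def2-SVP in the gas phase that comes to 10.0 kcal/mol. Beside it stands a barrier in electronic energy above the complex of the two partners at ωB97M-V/def2-TZVP//B3LYP-D3(BJ)/def2-SVP in the gas phase that comes to 10.0 kcal/mol.

How far have the two forming bonds come at that point? The two forming bonds have made 26% of their change in bond order at the transition state, on average: by that measure (under 40% early, over 60% late) it is early; where it lies on the way, in per cent of the stretch, is another measure.

Do C8-C7 and C1-N5 change together, or one after the other? Along the path C8-C7 and C1-N5 change together. C8-C7 reaches half of its change at 60% of the stretch of the path in which the bonds change, and C1-N5 reaches half of its change at 62% of that stretch.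

Now look again at C8, C7, C1 and N5: 75% into the stretch of the path in which the bonds change, the electronic energy at B3LYP-D3(BJ)/def2-SVP in the gas phase stands at 6.6 kcal/mol below the complex of the two partners; C8-C7 is 1.97 Å long (bond order 0.70), C1-N5 is 1.93 Å long (0.70). Note that the point at 75% of that stretch is not the path's end: its energy stands 49.1 kcal/mol above the minimum at the product end of the path. The step as a whole carries a reaction energy of -55.7 kcal/mol in electronic energy between the minima at the two ends of the path at B3LYP-D3(BJ)/def2-SVP in the gas phase. B3LYP-D3(BJ)/def2-SVP puts this step's reaction energy too high: on the same geometries ωB97M-V/def2-TZVP gives -62.9 kcal/mol.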